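`C/[N:8]=[C:1](C)/[CH:2]=[C:5](/C)[O:7][C:4](=O)c1cccnc1`

Methyl groups sit on N8, C1 and C5, and the acyl carbon C4 bears a carbonyl oxygen and a six-membered pyridine ring, with one ring carbon between the point of attachment and the ring nitrogen: `C/[N:8]=[C:1](C)/[CH:2]=[C:5](/C)[O:7][C:4](=O)c1cccnc1>>C[N:8](/[C:1](C)=[CH:2]\[C:5](C)=[O:7])[C:4](=O)c1cccnc1`. As drawn, from left to right, this step is a 1,5-shift of an acyl group from oxygen to nitrogen. The reactant is an enol ester and an imine in one molecule. Its chain of five atoms runs O7, C5, C2, C1, N8: O7 links C5 to the acyl carbon C4, C5 is doubly bonded to C2, C2 bears one hydrogen and is singly bonded to C1, and C1 is doubly bonded to N8. In this molecule N8 is bonded to two carbons, C1 and its methyl carbon, and C4 is the carbonyl carbon of the ester. The product is an isomer of the reactant, a ketone and an amide in one molecule. The new bond is N8-C4, and O7-C4 is lost: one bond forms and one breaks. The acyl carbon C4 passes from O7 to N8, where it is the carbonyl carbon of the amide, and N8 is now bonded to three carbons. N8-C1 drops to a single bond and C1-C2 rises to a double bond. C2-C5 drops to a single bond and C5-O7 rises to a double bond, which makes O7 the carbonyl oxygen of a methyl ketone. The ketone carbon C5 and the amide nitrogen N8 stand on the two ends of the C1-C2 double bond. Each reaction energy is taken between the reactant and the product, each at its lowest located minimum; electronic energies in the gas phase are used throughout; the geometries come from B3LYP-D3(BJ)/def2-SVP and stay the same at both levels. For this step the calculation gives a reaction energy of -10.1 kcal/mol at B3LYP-D3(BJ)/def2-SVP and of -8.5 kcal/mol at ωB97M-V/def2-TZVP: the reaction energy shifts by +1.6 kcal/mol. Within the class, over 156 counted steps, the shift has a median of +2.6 kcal/mol, eight of ten from +0.7 kcal/mol to +3.4 kcal/mol; this step is among those counted and lies inside that span. With a further step of this class in hand, the class's rule gives its reaction energy at ωB97M-V/def2-TZVP as the one at B3LYP-D3(BJ)/def2-SVP plus 2.6 kcal/mol, with a margin of 1.9 kcal/mol, that span's farthest reach from its median; what the margin covers is the shift's spread among the counted steps, not the error of either level. On this step: -10.1 kcal/mol plus 2.6 kcal/mol gives -7.5 kcal/mol; the calculation at ωB97M-V/def2-TZVP has -8.5 kcal/mol, 1.0 kcal/mol away, inside the margin.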